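The question is what happens in the step `CS[C:7](=[S:8])[O:5][C@@:4]1(C2CCC2)CC[CH2:1]1>>CS[C:7]([SH:8])=[O:5].C1CC([C:4]2=[CH:1]CC2)C1`: which bonds change, how high the barrier stands and what the transition state looks like. The forecaster pictured a cyclic transition state of six atoms, with S8 reaching over to take H1 from C1 as C4-O5 let go.

The drawing gives the atoms. C4 is a carbon of a four-membered ring; it carries O5, a cyclobutyl group and two ring carbons. C1 is its neighbour in that ring and bears H1. O5 is bonded to C7, and C7 holds S8 through a double bond and also carries a methylthio group. H1-S8 forms, while H1-C1 and C4-O5 break. C1-C4 rises to a double bond, O5-C7 rises to a double bond and C7-S8 drops to a single bond. The two products are `CSC(=O)S` and the alkene `C1=C(C2CCC2)CC1`. 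

The step drawn here, read from left to right, is a Chugaev elimination.

The forecaster reasoned that tertiary C4 would weaken the carbon-oxygen bond. It argued that positive charge would build at C4 as the oxygen departed, and that this would push the transition state toward a stretched C4-O5 with the hydrogen transfer trailing. S8 was thought to be a soft and rather weak base, so the hydrogen should be only partly moved toward it at the transition state. The forecaster judged that the four-membered ring would work against the step. It reasoned that keeping H1 on the same side as the oxygen would cost some flexibility in the puckered ring, and that the new double bond in so small a ring would already be felt at the transition state as a penalty. The forecaster concluded that a figure for the barrier should come from setting the cost of the elimination against the help of the tertiary centre and the penalty of the ring. For the geometry it expected a long C4-O5 and a stretched H1-C1, with H1-S8 still long. It concluded that both breaking bonds would stand roughly midway between bonded and broken, with C4-O5 somewhat ahead, and that this would make the transition state central.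

Now to the energies. Unless something else is named, an energy here is an electronic energy at ωB97M-V/def2-TZVP on geometries from B3LYP-D3(BJ)/def2-SVP in the gas phase and a barrier is counted from the reactant at its lowest located minimum. The calculation assigns the step a reaction energy of 17.5 kcal/mol in electronic energy between the separate, relaxed molecules of the two sides at ωB97M-V/def2-TZVP//B3LYP-D3(BJ)/def2-SVP in the gas phase. For the climb to the saddle point it gives a 37.5 kcal/mol barrier in electronic energy above the reactant at its lowest located minimum at ωB97M-V/def2-TZVP//B3LYP-D3(BJ)/def2-SVP in the gas phase. The blind forecast of 34.0 kcal/mol for the barrier in electronic energy above the reactant at its lowest located minimum at ωB97M-V/def2-TZVP//B3LYP-D3(BJ)/def2-SVP in the gas phase was 3.5 kcal/mol too low.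

Next comes the geometry of that saddle point, which carries a single imaginary frequency of 258i cm-1. H1-S8 makes up 46% of the stretching of the three forming and breaking bonds in the imaginary mode, and C4-O5 makes up 39% of the stretching of the three forming and breaking bonds in the imaginary mode. H1-C1 makes up 15% of the stretching of the three forming and breaking bonds in the imaginary mode.

On the carbon side of the migrating hydrogen, the optimised structures have H1-C1 at 1.09 Å at the reactant end of the path and H1-C1 at 1.20 Å at the transition state. The forecast of 1.32 Å for H1-C1 was 0.12 Å too long. At the departing oxygen the same structures have C4-O5 at 1.46 Å at the reactant end of the path and C4-O5 at 2.24 Å at the transition state. The forecast of 2.05 Å for C4-O5 was 0.19 Å too short. On the sulfur side of the hydrogen the path runs through H1-S8 at 1.88 Å and arrives at H1-S8 at 1.35 Å at the product end of the path.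

The remaining point is the look of the transition state, and for it the electronic structure is needed. The bond orders are of Wiberg's kind, in the IAO basis and the charges are IAO charges, at B3LYP-D3(BJ)/def2-SVP. The saddle point has an H1-S8 bond order of 0.27 at the transition state, an H1-C1 bond order of 0.64 and a C4-O5 bond order of 0.19. Beside these stand a C1-C4 bond order of 1.25, an O5-C7 bond order of 1.56 and a C7-S8 bond order of 1.28. At O5 the calculation has O5 with a charge of -0.30 e at the reactant end of the path and O5 with a charge of -0.46 e at the transition state.

Put as progress along each bond, H1-S8 stands at 27% of its change in bond order, and H1-C1 stands at 32% of its change in bond order. C4-O5 stands at 78% of its change in bond order. Against the guess that both breaking bonds would stand roughly midway, C4-O5 has gone further and H1-C1 less far. On average the three forming and breaking bonds stand at 46% of their change in bond order, with a synchronicity of 0.64 at the transition state. C4-O5 is further along than H1-C1 at the transition state, and along the path C4-O5 changes before H1-S8. Along the path the bonds change in one stage. The blind forecast that the transition state would be central holds: the transition state is central.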